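`CC(C)c1ccc[n:9][c:2]1[N:4]=[N+:5]=[N-:6]`

On the pyridine ring of the reactant, the azide group stands on C2, the carbon next to the ring nitrogen N9. The isopropyl group stands on the ring carbon at the other side of C2. The azide chain runs from N4 through N5 to the terminal N6, with a formal plus charge on N5 and a formal minus charge on N6, while N9 has two ring neighbours and no substituent. The step as drawn is `CC(C)c1ccc[n:9][c:2]1[N:4]=[N+:5]=[N-:6]>>CC(C)c1ccc[n:9]2[c:2]1[n:4][n:5][n:6]2`. As drawn, from left to right, this step is an azide-tetrazole ring closure. The terminal N6 reaches N9, and the new bond N9-N6 closes a ring. C2-N4, N4-N5 and N5-N6 are the other bonds that change in the same step. The product holds a five-membered ring of four nitrogens and one carbon, fused to the six-membered ring of the reactant, and the isopropyl group remains on its carbon.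

The saddle point and the minima on both sides were optimised at B3LYP-D3(BJ)/def2-SVP, and each further level is a single point on those geometries. How high is the barrier at each of these levels, and which sign does the reaction energy carry? The level is B3LYP-D3(BJ)/def2-SVP in the gas phase and the energies are given in electronic energy, unless something else is named; a barrier is counted from the reactant at its lowest located minimum. The optimised saddle point stands at a 19.4 kcal/mol barrier in electronic energy above the reactant at its lowest located minimum at B3LYP-D3(BJ)/def2-SVP in the gas phase. The first single point yields a 19.8 kcal/mol barrier in electronic energy above the reactant at its lowest located minimum at PBE0-D3(BJ)/def2-SVP//B3LYP-D3(BJ)/def2-SVP in the gas phase. Next comes a 22.0 kcal/mol barrier in electronic energy above the reactant at its lowest located minimum at M06-2X/6-311+G(d,p)//B3LYP-D3(BJ)/def2-SVP in the gas phase. The third single point returns a 23.2 kcal/mol barrier in electronic energy above the reactant at its lowest located minimum at M06-2X/def2-TZVP//B3LYP-D3(BJ)/def2-SVP in the gas phase.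

Now the two ends of the step. Reactant and product are separated by a reaction energy of -1.2 kcal/mol in electronic energy between the separate, relaxed molecules of the two sides at B3LYP-D3(BJ)/def2-SVP in the gas phase. The first single point yields a reaction energy of -5.5 kcal/mol in electronic energy between the separate, relaxed molecules of the two sides at PBE0-D3(BJ)/def2-SVP//B3LYP-D3(BJ)/def2-SVP in the gas phase. Next comes a reaction energy of -4.7 kcal/mol in electronic energy between the separate, relaxed molecules of the two sides at M06-2X/6-311+G(d,p)//B3LYP-D3(BJ)/def2-SVP in the gas phase. The third single point returns a reaction energy of -4.3 kcal/mol in electronic energy between the separate, relaxed molecules of the two sides at M06-2X/def2-TZVP//B3LYP-D3(BJ)/def2-SVP in the gas phase.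

How far does each barrier stand from the one at the level of the geometry? For the first single point, going from B3LYP-D3(BJ)/def2-SVP to PBE0-D3(BJ)/def2-SVP//B3LYP-D3(BJ)/def2-SVP, in electronic energy in the gas phase, moves the barrier, counted from the reactant at its lowest located minimum, by 0.4 kcal/mol, which counts as about the same. For the second, going from B3LYP-D3(BJ)/def2-SVP to M06-2X/6-311+G(d,p)//B3LYP-D3(BJ)/def2-SVP, in electronic energy in the gas phase, raises the barrier, counted from the reactant at its lowest located minimum, by 2.7 kcal/mol. For the third, going from B3LYP-D3(BJ)/def2-SVP to M06-2X/def2-TZVP//B3LYP-D3(BJ)/def2-SVP, in electronic energy in the gas phase, raises the barrier, counted from the reactant at its lowest located minimum, by 3.8 kcal/mol.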